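In `FC(F)[CH2:5][OH:1].C[C:3](Cc1ccco1)=[O:4]>>FC(F)[CH:5]=[O:1].C[C@H:3](Cc1ccco1)[OH:4]`, the bonds H5-C3 and H1-O4 have to be made and the bonds H5-C5 and O1-H1 have to be broken. H5 passes from C5 of the alcohol to C3 of the ketone, and H1 passes from O1 to O4. C5 carries the difluoromethyl group, and C3 carries a methyl group and a methylene link to a furan ring. As the two sides are drawn, C5-O1 rises to a double bond and C3-O4 drops to a single bond.

The step drawn here, read from left to right, is an uncatalysed transfer of two hydrogens from an alcohol to a carbonyl group.

The saddle point of this step and the minima on both sides were optimised at B3LYP-D3(BJ)/def2-SVP, in the gas phase. Every other level named here is a single-point energy on those same structures. How high is the barrier at the level of the geometry? What does each other level give on these structures, taken one functional after another and one basis set after another? And how far does each stand from the geometry's own level?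

What follows is electronic energy at B3LYP-D3(BJ)/def2-SVP in the gas phase, with each barrier counted from the separated molecules, wherever nothing else is named. For the level of the geometry, the calculation arrives at a 22.8 kcal/mol barrier above the separated molecules, in electronic energy at B3LYP-D3(BJ)/def2-SVP in the gas phase. The opening single point on these structures yields a 33.1 kcal/mol barrier above the separated molecules, in electronic energy at B3LYP/6-31G(d)//B3LYP-D3(BJ)/def2-SVP in the gas phase. Next in the sequence stands a 30.0 kcal/mol barrier above the separated molecules, in electronic energy at B3LYP-D3(BJ)/def2-TZVP//B3LYP-D3(BJ)/def2-SVP in the gas phase. The following level brings in another functional and yields a 32.4 kcal/mol barrier above the separated molecules, in electronic energy at M06-2X/def2-TZVP//B3LYP-D3(BJ)/def2-SVP in the gas phase. A further functional enters with the basis set of the geometry, and the calculation then has a 26.6 kcal/mol barrier above the separated molecules, in electronic energy at ωB97X-D/def2-SVP//B3LYP-D3(BJ)/def2-SVP in the gas phase. That functional, taken with the basis set of the two preceding levels, comes to a 32.7 kcal/mol barrier above the separated molecules, in electronic energy at ωB97X-D/def2-TZVP//B3LYP-D3(BJ)/def2-SVP in the gas phase.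

Now the reaction energies, in the same sequence. The level of the geometry gives a reaction energy of 10.1 kcal/mol between the separate, relaxed molecules of the two sides, in electronic energy at B3LYP-D3(BJ)/def2-SVP in the gas phase. The opening single point yields a reaction energy of 10.4 kcal/mol between the separate, relaxed molecules of the two sides, in electronic energy at B3LYP/6-31G(d)//B3LYP-D3(BJ)/def2-SVP in the gas phase. Next stands a reaction energy of 10.8 kcal/mol between the separate, relaxed molecules of the two sides, in electronic energy at B3LYP-D3(BJ)/def2-TZVP//B3LYP-D3(BJ)/def2-SVP in the gas phase. The following level yields a reaction energy of 11.0 kcal/mol between the separate, relaxed molecules of the two sides, in electronic energy at M06-2X/def2-TZVP//B3LYP-D3(BJ)/def2-SVP in the gas phase. The remaining two levels give a reaction energy of 10.5 kcal/mol between the separate, relaxed molecules of the two sides, in electronic energy at ωB97X-D/def2-SVP//B3LYP-D3(BJ)/def2-SVP in the gas phase and a reaction energy of 10.9 kcal/mol between the separate, relaxed molecules of the two sides, in electronic energy at ωB97X-D/def2-TZVP//B3LYP-D3(BJ)/def2-SVP in the gas phase.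

Each barrier can now be set against the geometry's own level, once more in the same sequence. For the opening single point, in electronic energy in the gas phase, the change from B3LYP-D3(BJ)/def2-SVP to B3LYP/6-31G(d)//B3LYP-D3(BJ)/def2-SVP raises the barrier, counted from the separated molecules, by 10.3 kcal/mol. For the next level, in electronic energy in the gas phase, the change from B3LYP-D3(BJ)/def2-SVP to B3LYP-D3(BJ)/def2-TZVP//B3LYP-D3(BJ)/def2-SVP raises the barrier, counted from the separated molecules, by 7.2 kcal/mol. With the second functional, in electronic energy in the gas phase, the change from B3LYP-D3(BJ)/def2-SVP to M06-2X/def2-TZVP//B3LYP-D3(BJ)/def2-SVP raises the barrier, counted from the separated molecules, by 9.6 kcal/mol. With the third functional on the basis set of the geometry, in electronic energy in the gas phase, the change from B3LYP-D3(BJ)/def2-SVP to ωB97X-D/def2-SVP//B3LYP-D3(BJ)/def2-SVP raises the barrier, counted from the separated molecules, by 3.8 kcal/mol. On its other basis set, in electronic energy in the gas phase, the change from B3LYP-D3(BJ)/def2-SVP to ωB97X-D/def2-TZVP//B3LYP-D3(BJ)/def2-SVP raises the barrier, counted from the separated molecules, by 9.9 kcal/mol.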